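Notes to self, groups on the reacting atoms. In `[CH2:3]=[CH:4][C@@H:2]([O:8][C:6]#[N:5])c1ccncc1`, C2 is a stereocentre with four different things on it: one hydrogen, O8 of the cyanate group, C4 of a vinyl group, and a pyridine ring, attached through the ring carbon opposite the ring nitrogen. C4 bears one hydrogen and is doubly bonded to C3, the methylene end, which bears two hydrogens. The cyanate group reads outward from C2 as O8, C6, N5: O8 is singly bonded to C6, C6 is triply bonded to N5, and N5 is the open end.

The step as drawn, with labels: `c1cc([C@@H:2]([CH:4]=[CH2:3])[O:8][C:6]#[N:5])ccn1>>c1cc(/[CH:2]=[CH:4]\[CH2:3][N:5]=[C:6]=[O:8])ccn1`.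

The step drawn here, read from left to right, is a [3,3]-sigmatropic rearrangement of an allylic cyanate or thiocyanate to an isocyanate or isothiocyanate.

Two bonds are made or lost outright. N5-C3 forms, joining the nitrogen end of the cyanate group to the methylene end of the vinyl group. O8-C2 breaks, cutting the oxygen away from the carbon that bears the pyridine ring. Four other bonds stay in place and change order. C2-C4 rises to a double bond, and C4-C3 drops to a single bond. C6-O8 rises to a double bond, and N5-C6 goes from triple to double. The pyridine ring has none of the changing bonds.

What is new in `[O:8]=[C:6]=[N:5][CH2:3]/[CH:4]=[CH:2]\c1ccncc1`: C3 is now a methylene carrying the isocyanate group through N5, and C2 has lost its stereocentre, bearing its hydrogen, the pyridine ring and the double bond to C4, drawn cis. At the saddle point the reacting atoms form a ring of six atoms: C2, C4, C3, N5, C6 and O8.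

Counted from the reactant at its lowest located minimum: electronic energies, gas phase, geometries from B3LYP-D3(BJ)/def2-SVP throughout.

The barrier of this step: 13.0 kcal/mol at B3LYP-D3(BJ)/def2-SVP; 11.1 kcal/mol at B3LYP-D3(BJ)/def2-TZVP; the move, -1.9 kcal/mol.

Its class, 165 steps computed alike, has a median of -2.1 kcal/mol for that change, with eight of ten from -2.6 kcal/mol to -0.8 kcal/mol: this step lies inside that span.

In eight of ten or more of these steps the class's median, added to the barrier at B3LYP-D3(BJ)/def2-SVP, gave the barrier at B3LYP-D3(BJ)/def2-TZVP to within 1.3 kcal/mol: on a next step of the class computed alike allow for that much.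

For this step too the sum came within the allowance: 10.9 kcal/mol, 0.2 kcal/mol from its barrier at B3LYP-D3(BJ)/def2-TZVP.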